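How can these two molecules join, and does the calculation single out one way round?

Let us start with what the two paths share. Both begin from the same two molecules, `[CH:9]#[N+:6][NH-:7]` and `CN(C)C(=O)[CH:2]=[C:8](C)C`. Look at `[CH:9]#[N+:6][NH-:7]` alone: C9 is triply bonded to N6, and N6 is singly bonded to N7, with a plus sign drawn on N6 and a minus sign on N7. In `CN(C)C(=O)[CH:2]=[C:8](C)C`, C2 carries the dimethylamide group and one hydrogen, C8 carries two methyl groups, and C2-C8 is the double bond. Both paths use the two ends of that three-atom chain, C9 and N7, and both ends of the double bond. Each path forms two bonds and closes a ring of five atoms, made of C9, N6, N7, C2 and C8. In each, C2-C8 drops to a single bond, and in each product a double bond joins C9 and N6. Both transition states are s-cis, with the oxygen of the carbonyl group on C2 on the same side of its bond to C2 as the double bond between C2 and C8.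

Where they part is the orientation. C2 and C8 carry different groups. That leaves two ways for the chain to meet them. The dimethylcarbamoyl-bearing carbon at carbon path is drawn like this: `[CH:9]#[N+:6][NH-:7].CN(C)C(=O)[CH:2]=[C:8](C)C>>CN(C)C(=O)[C@@H:2]1[CH:9]=[N:6][NH:7][C:8]1(C)C`. Here C9-C2 forms and N7-C8 forms. The dimethylcarbamoyl-bearing carbon at nitrogen path is drawn like this: `[CH:9]#[N+:6][NH-:7].CN(C)C(=O)[CH:2]=[C:8](C)C>>CN(C)C(=O)[C@H:2]1[NH:7][N:6]=[CH:9][C:8]1(C)C`. Here C9-C8 forms and N7-C2 forms. The name of each path says what C2 bonds to: carbon C9 on one, nitrogen N7 on the other.

A word on terms: by bond order is meant the Wiberg bond order in the IAO basis, by charge the IAO charge, at B3LYP-D3(BJ)/def2-SVP. Now the open questions. How far has each new bond come at its transition state? What barrier does each path have? And can the calculation name a winner?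

Follow the new bonds of the dimethylcarbamoyl-bearing carbon at carbon path. C9-C2 has covered 26% of the way to its product bond order at the transition state of the dimethylcarbamoyl-bearing carbon at carbon path, and N7-C8 has covered 24% of the way to its product bond order. The two carbons of the old double bond there carry a charge of -0.23 e on C2 and a charge of 0.10 e on C8.

Now the dimethylcarbamoyl-bearing carbon at nitrogen path. C9-C8 has covered 33% of the way to its product bond order at the transition state of the dimethylcarbamoyl-bearing carbon at nitrogen path, and N7-C2 has covered 21% of the way to its product bond order. The same two carbons carry a charge of -0.24 e on C2 and a charge of 0.06 e on C8.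

With both transition states in view, we come to the energies. Energies are given in electronic energy at ωB97M-V/def2-TZVP//B3LYP-D3(BJ)/def2-SVP in the gas phase and a barrier is counted from the separated molecules, unless something else is named. Each path has its barrier: the barrier in electronic energy above the separated molecules at ωB97M-V/def2-TZVP//B3LYP-D3(BJ)/def2-SVP in the gas phase on the dimethylcarbamoyl-bearing carbon at carbon path, 8.3 kcal/mol, and that on the dimethylcarbamoyl-bearing carbon at nitrogen path, 7.5 kcal/mol, are about the same. How wide is the gap? The barrier in electronic energy above the separated molecules at ωB97M-V/def2-TZVP//B3LYP-D3(BJ)/def2-SVP in the gas phase of the dimethylcarbamoyl-bearing carbon at nitrogen path and that of the dimethylcarbamoyl-bearing carbon at carbon path lie 0.8 kcal/mol apart, which counts as about the same. Can a winner be named, then? The dimethylcarbamoyl-bearing carbon at nitrogen path and the dimethylcarbamoyl-bearing carbon at carbon path lie too close to name a winner.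

Let us take the remaining questions one at a time. Where on its path does each transition state stand? The transition state is early in both paths. Are the two new bonds of the dimethylcarbamoyl-bearing carbon at carbon path in balance? C9-C2 and N7-C8 are about equally far along at the transition state of the dimethylcarbamoyl-bearing carbon at carbon path. What of the two products, set against the starting molecules? The reaction energy in electronic energy between the separate, relaxed molecules of the two sides at ωB97M-V/def2-TZVP//B3LYP-D3(BJ)/def2-SVP in the gas phase on the dimethylcarbamoyl-bearing carbon at carbon path, -66.7 kcal/mol, and that on the dimethylcarbamoyl-bearing carbon at nitrogen path, -65.7 kcal/mol, are about the same. Finally, set one thing beside the pair of barriers you have seen: the barrier in electronic energy above the separated molecules at B3LYP-D3(BJ)/def2-SVP in the gas phase on the dimethylcarbamoyl-bearing carbon at carbon path, 4.6 kcal/mol, and that on the dimethylcarbamoyl-bearing carbon at nitrogen path, 3.7 kcal/mol, are about the same.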